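Start with the bonds in `[BH3-:1][NH3+:4].C[Si](C)(C)CC[CH:6]=[O:5]>>[BH2:1][NH2:4].C[Si](C)(C)CC[CH2:6][OH:5]`: H4-O5 and H1-C6 form, while H4-N4 and B1-H1 break. Read across the arrow with me. H4 leaves N4 for O5, and H1 leaves B1 for C6. C6-O5 drops to a single bond. On the left, boron carries the negative formal charge and nitrogen the positive one; on the right, both are drawn neutral. Two methylene groups separate C6 from the silicon, and no bond out there changes.

As drawn, from left to right, this step is a transfer of two hydrogens from an amine borane to a carbonyl group.

What do you want to know about this saddle point? How high is it? When somebody tells you "the barrier", which number do they mean? Does the kind of energy move that number, and in which direction? What does the choice of reference state do to it?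

Let us fix the ground. For everything that comes, energies are given in electronic energy at ωB97M-V/def2-TZVP//B3LYP-D3(BJ)/def2-SVP in the gas phase, unless something else is named, and a barrier is counted from the separated molecules.

So what is the climb to the saddle point? The calculation finds a barrier in electronic energy above the separated molecules at ωB97M-V/def2-TZVP//B3LYP-D3(BJ)/def2-SVP in the gas phase that comes to 3.8 kcal/mol. That is your bare starting value.

Now put the vibrations in, one term at a time. Zero-point energy comes next, and with it you reach a barrier in electronic energy with zero-point energy above the separated molecules at ωB97M-V/def2-TZVP//B3LYP-D3(BJ)/def2-SVP in the gas phase that comes to 3.6 kcal/mol. Going from electronic energy to electronic energy with zero-point energy at B3LYP-D3(BJ)/def2-SVP in the gas phase moves the barrier, counted from the separated molecules, by 0.2 kcal/mol, which counts as about the same.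

What about enthalpy? For that kind of energy you have a barrier in enthalpy above the separated molecules at ωB97M-V/def2-TZVP//B3LYP-D3(BJ)/def2-SVP in the gas phase that comes to 2.5 kcal/mol. Going from electronic energy to enthalpy at B3LYP-D3(BJ)/def2-SVP in the gas phase lowers the barrier, counted from the separated molecules, by 1.3 kcal/mol.

Go on to free energy. What do you get? You get a barrier in free energy (harmonic, 1 atm) above the separated molecules at ωB97M-V/def2-TZVP//B3LYP-D3(BJ)/def2-SVP in the gas phase that comes to 15.1 kcal/mol. Going from electronic energy to free energy (harmonic, 1 atm) at B3LYP-D3(BJ)/def2-SVP in the gas phase raises the barrier, counted from the separated molecules, by 11.3 kcal/mol.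

Is that the end of it? Two choices remain inside free energy. Take the low modes now. Handled after Grimme, they bring you to a barrier in free energy (low modes after Grimme, 1 atm) above the separated molecules at ωB97M-V/def2-TZVP//B3LYP-D3(BJ)/def2-SVP in the gas phase that comes to 15.6 kcal/mol.

The other choice is the standard state. A standard state is the fixed pressure or concentration of each species to which a free energy refers, and for a dissolved species that reference is a fixed molar concentration. Swap the reference and look again. The harmonic treatment now comes out with a barrier in free energy (harmonic, 1 M) above the separated molecules at ωB97M-V/def2-TZVP//B3LYP-D3(BJ)/def2-SVP in the gas phase that comes to 13.2 kcal/mol. Grimme's treatment of the low modes, on the same molar reference, comes out with a barrier in free energy (low modes after Grimme, 1 M) above the separated molecules at ωB97M-V/def2-TZVP//B3LYP-D3(BJ)/def2-SVP in the gas phase that comes to 13.7 kcal/mol. All of these belong to one and the same saddle point.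

Where does the step lead, once you are over it? The step has a -16.0 kcal/mol reaction energy in electronic energy between the minima at the two ends of the path at ωB97M-V/def2-TZVP//B3LYP-D3(BJ)/def2-SVP in the gas phase. It also shows a -15.2 kcal/mol reaction energy in electronic energy between the minima at the two ends of the path at B3LYP-D3(BJ)/def2-SVP in the gas phase.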